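`C[N+:2](C)([O-:6])[CH2:1]/[CH:9]=[CH:5]/C1CC1>>C[N:2](C)[O:6][C@@H:5](C1CC1)[CH:9]=[CH2:1]`

`C[N+:2](C)([O-:6])[CH2:1]/[CH:9]=[CH:5]/c1cccc(F)c1>>C[N:2](C)[O:6][C@@H:5](c1cccc(F)c1)[CH:9]=[CH2:1]`

The two reactions shown share their class: either one, taken from left to right as drawn, is a [2,3]-Meisenheimer rearrangement of an allylic amine oxide.

Both reactions share one reacting core, and each atom label marks the same position in the two. On the left-hand side of the cyclopropyl member and of the 3-fluorophenyl member stands an amine oxide: N2 carries a formal positive charge, two methyl groups, the negatively charged O6 and the methylene carbon C1. C1 is bonded to C9, and C9 is double-bonded to C5. On the right-hand side stands a neutral molecule with no formal charges, in which N2 is bonded to O6, O6 to C5, and C5 to a vinyl group made up of C9 and a terminal C1. C5 is a stereocentre in this product. The right-hand side has the new bond C5-O6, and C1-N2 is lost. C5-C9 drops to a single bond, and C9-C1 rises to a double bond. The one group that is changed stands on C5: a cyclopropyl ring in the cyclopropyl member, a 3-fluorophenyl ring in the 3-fluorophenyl member. On each side of each reaction this group sits directly on an atom whose bonds change: an alkene carbon on the left-hand side, the carbon bearing O6 on the right-hand side. The fluorine stands meta to the ring carbon bonded to C5.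

The same structures, those optimised in the gas phase, are used in both media; two reaction energies within 1.0 kcal/mol of each other are too close to call; otherwise the more negative one is named as the lower; one definition serves both members: right-hand side less left-hand side, taken between the reactant and the product, each at its lowest located minimum; neither the kind of energy nor the level changes: each number is an electronic reaction energy at B3LYP-D3(BJ)/def2-SVP.

The cyclopropyl member has a reaction energy of -14.2 kcal/mol in the gas phase, the 3-fluorophenyl member one of -12.6 kcal/mol, so that the cyclopropyl member lies 1.6 kcal/mol lower.

In a conductor-like polarizable continuum model of toluene the reaction energy of the cyclopropyl member is -10.7 kcal/mol and that of the 3-fluorophenyl member -8.6 kcal/mol, so that the cyclopropyl member lies 2.1 kcal/mol lower.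

The difference, the 3-fluorophenyl member's reaction energy less the cyclopropyl member's, is itself a reaction energy: that of a formal exchange, the 3-fluorophenyl member's reaction run forwards and the cyclopropyl member's run backwards.

Between the gas phase and the conductor-like model of toluene the shifts in reaction energy are +3.5 kcal/mol for the cyclopropyl member, +4.0 kcal/mol for the 3-fluorophenyl member; the difference reads +1.6 kcal/mol in the gas phase and +2.1 kcal/mol in the conductor-like model of toluene and so changes by 0.5 kcal/mol.

In this class, where 128 pairs of 81 reactions are counted, by size, reaction energies shift by 3.6 kcal/mol in the median and differences change by 0.4 kcal/mol; eight in ten differences change by no more than 0.7 kcal/mol; ranking is possible in the gas phase for 81 pairs: in the conductor-like model of toluene the ranking comes out the same in 77, opposite in none, too close to call in 4; the pairs counted for the class include this pair.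

For one more pair from the class, take the difference in the conductor-like model of toluene to be its value in the gas phase: within 0.7 kcal/mol of that value eight times out of ten; of the 81 ranked pairs the ranking survives in 77; one reaction energy alone shifts by 3.6 kcal/mol in the median, at least double the 0.4 kcal/mol of a difference; the counts compare one setting with the other and give no verdict on the continuum model.

Held against that rule, this pair's difference changes by 0.5 kcal/mol, within the rule's 0.7 kcal/mol; the cyclopropyl member stays the lower member, in the gas phase and in the conductor-like model of toluene.

How often such an estimate holds was counted on some computed cases of the class; for further cases it may hold less often.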